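The forecaster could see the structures of the two reactants and the product, and which bonds change. It could see no number of the calculation: no energy and no length. The reaction lay before it with labels on the reacting atoms: `c1c(/N=C/c2coc3ccc(Br)cc3c2=O)[c:8]([cH:1][cH:3]c1C)O.F[C:6](F)F>>c1(c2c(occ1/C=N/C1=[C:8](O)[C@H:1]([CH:3]C(=C1)C)[C:6](F)(F)F)ccc(Br)c2)=O`

The step is an attack of a small carbon radical on a carbon of a six-membered aromatic ring.

What do the structures show at the reacting carbon? C1 carries a hydrogen and stands between C3 and C8, and C8 bears the hydroxyl group. C6 is the carbon of the trifluoromethyl radical. In the product C1 and C6 are bonded, and C3-C1 and C1-C8 are drawn as single bonds.

What should the attack on C1 be like? The forecaster reasoned that the radical would be electrophilic and very reactive. It reasoned that the hydroxyl group would raise the electron density at C1. It expected that group to stabilise the adduct through its lone pair. The forecaster expected a strongly exothermic step and an early transition state. It expected a long C1-C6 distance there, with the ring little disturbed.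

How high should the barrier be? The forecaster expected the electronic part to be the lesser share, perhaps lowered further by charge transfer from the ring to the radical. It reasoned that the free energy barrier would be dominated by the entropy lost when two separated species combine into one. It reasoned that the two contributions would add up to its figure.

Now to the calculation: the zero is the separated molecules, with gas-phase free energy (298 K and 1 atm, low modes after Grimme). A neural network potential named OrbMol v2 produced both energies and geometries.

What separates the two sides of the step? The step has a reaction energy that comes to -11.8 kcal/mol between the separate, relaxed molecules of both sides.

What does the climb come to? The computation returns a barrier of 14.0 kcal/mol. The blind guess of 11.0 kcal/mol for the barrier ended up 3.0 kcal/mol too low. The barrier is that of one initial conformer.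

What do the ring bonds at C1 look like in the three pictures? The first picture has C3-C1 of length 1.38 Å at the reactant end of the path and a C1-C8 distance of 1.39 Å at the path's start. The second has C3-C1 measuring 1.41 Å in the transition state and a C1-C8 distance of 1.41 Å at the transition state. The third has C3-C1 measuring 1.50 Å in the path's last minimum and a C1-C8 distance of 1.49 Å at the product end of the path.

And the bond between C1 and C6? The optimised structures have C1-C6 measuring 1.54 Å at the path's end and a C1-C6 distance of 2.21 Å at the transition state. The guess of 2.32 Å for C1-C6 came out 0.11 Å too long. The potential approximates ωB97M-V in def2-TZVPD. A correction fitted to DFT on steps of this kind raised the energy of the separated reactants by four tenths of a kcal/mol.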